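The groups that sit on and beside the reacting atoms can be read from the reaction as drawn: `Clc1cccc([C:3]2(c3cccc(Cl)c3)[N:7]=[N:1][CH2:2][S:8]2)c1>>Clc1cccc([C-:3](c2cccc(Cl)c2)[S+:8]=[CH2:2])c1.[N:7]#[N:1]`.

The step drawn here, read from left to right, is a loss of dinitrogen from a 2,5-dihydro-1,3,4-thiadiazole to a reactive thiocarbonyl ylide, which goes on to a thiirane in the Barton-Kellogg olefination.

The reactant `Clc1cccc([C:3]2(c3cccc(Cl)c3)[N:7]=[N:1][CH2:2][S:8]2)c1` is a five-membered ring of C3, N7, N1, C2 and S8. C3 carries two chlorophenyl groups, alike as drawn, each with its chlorine meta to the aryl carbon that binds C3, and its two ring neighbours are N7 and S8. C2 is a methylene carbon with two hydrogens, set between N1 and S8. N1 and N7 are joined by a double bond, and S8 bears no substituent beyond its two ring neighbours. The reactant carries no formal charges.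

C2-N1 breaks and N7-C3 breaks, one on each side of the nitrogen pair, and the ring opens at both ends of that pair. N1 and N7 leave as `N#N`, and the bond between them is a triple bond in the product. The fragment left behind is `Clc1cccc([C-:3](c2cccc(Cl)c2)[S+:8]=[CH2:2])c1`, an open chain of C2, S8 and C3. C2-S8 rises to a double bond, and C2 is now a methylene end. The neighbours of C3 are now S8 and the two aryl carbons. S8 bears a formal positive charge and C3 a formal negative charge, and this product has no net charge.

A barrier is counted from the reactant at its lowest located minimum; no structure was relaxed in a solvent model: each such model acts on the gas-phase geometries as they are; barriers are told in electronic energy, at B3LYP-D3(BJ)/def2-SVP.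

This step's barrier is 20.9 kcal/mol in a conductor-like polarizable continuum model of acetonitrile and 21.9 kcal/mol in the SMD (solvation model based on density) continuum model of acetonitrile: the change of model shifts the barrier by +1.0 kcal/mol.

With 33 steps of this class counted, a median shift of +0.9 kcal/mol is found, and a span of +0.4 kcal/mol to +1.2 kcal/mol for eight of ten; this step is one of the counted; it lies within that span.

With a further step of the class in view, the barrier in the SMD model of acetonitrile is estimated as the one in the conductor-like model of acetonitrile plus 0.9 kcal/mol; the margin that goes with the estimate is 0.5 kcal/mol, the span's greatest distance from the median; the margin is on the shift alone, not on how true either model is; with 0.5 kcal/mol of margin on 0.9 kcal/mol, eight cases of ten share the sign of the shift, while its size runs from +0.4 kcal/mol to +1.2 kcal/mol.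

Worked through for this step, 20.9 kcal/mol plus 0.9 kcal/mol equals 21.8 kcal/mol; computed in the SMD model of acetonitrile, the barrier is 21.9 kcal/mol, and that leaves 0.1 kcal/mol, inside the margin; with nothing added the gap would be 1.0 kcal/mol.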